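The question is what the step `Br[C:4]1=[CH:1][CH:8]=[CH:9][C@@H:5]1[SiH3:2]>>Br[C:4]1=[CH:5][C@@H:9]([SiH3:2])[CH:8]=[CH:1]1` does to the bonds of the ring and how high its barrier is.

C5 is the ring carbon that carries the silyl group, whose silicon is labelled Si2, and one hydrogen. Its two ring neighbours differ: C4 bears the bromine, and C9 bears one hydrogen. C4 is doubly bonded to C1, C1 is singly bonded to C8, and C8 is doubly bonded to C9, while C9 closes the ring back to C5. The ring therefore has five atoms and two double bonds, and C5 is the one ring atom with four single bonds.

Now the right-hand side, `[SiH3:2][C@H:9]1[CH:8]=[CH:1][C:4](Br)=[CH:5]1`. Here the silyl group stands on C9, which also carries one hydrogen, and C5 carries one hydrogen and no silicon. The bromine stays on C4. C5 and C9 are ring neighbours in both structures, so the silyl group has gone from one carbon to the adjacent one, and the ring keeps its five atoms. Two bonds to silicon are at stake: Si2-C5 breaks and Si2-C9 forms. The double bonds of the ring have to rearrange along with this. C5 gives up its silicon and needs a double bond, so C5-C4 rises to a double bond. C9 takes on silicon and has four single bonds in the product, so C9-C8 drops to a single bond. That leaves C1-C4, which drops to a single bond, and C8-C1, which rises to a double bond. Counted up, one bond forms, one breaks, and four ring bonds change order, two each way.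

What remains is the height of the barrier.

Each number in a solvent rests on single points at the gas-phase geometries, in electronic energy at B3LYP-D3(BJ)/def2-SVP, and is set against the gas phase; the barrier is counted from the minimum at the reactant end of the path; up to 0.5 kcal/mol counts as about the same.

For the shift of the silyl group from C5 to C9, the calculation finds a barrier of 15.0 kcal/mol in the gas phase.

With the conductor-like model, acetonitrile lowers the barrier by 0.6 kcal/mol; toluene lowers it by 0.3 kcal/mol: the second counts as about the same as in the gas phase.

With SMD, acetonitrile lowers the barrier by 0.7 kcal/mol; toluene lowers it by 0.3 kcal/mol: the second counts as about the same as in the gas phase.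

For each solvent the two continuum models, the conductor-like one and SMD, give barriers within 0.5 kcal/mol of each other.

The charges are IAO charges.

The labelled atoms are the ring carbons C1, C4, C5, C8 and C9 and the silicon atom Si2, and at them Si2-C5 breaks, Si2-C9 forms, C5-C4 rises to a double bond, C8-C1 rises to a double bond, C9-C8 drops to a single bond and C1-C4 drops to a single bond.

At the transition state the labelled atoms bear about as much charge, signs aside, as at the reactant end of the path.

Of every 100 steps computed alike whose labelled atoms bear about as much charge, signs aside, at the transition state, acetonitrile in the conductor-like model lowers the barrier in 51, leaves it about the same in 33 and raises it in 16: this step is one of the 51 with the lower barrier; in SMD acetonitrile lowers this step's barrier.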